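Start at the reactant end of the path, with the structure and nothing else: `C[C:5]1(C)[C:3](c2ncco2)=[CH:6][CH2:1][S:2]1(=O)=O`. What does the drawing actually show? It shows a five-membered ring. Its atoms, in turn, are S2, C5, C3, C6 and C1. S2 carries two oxygens. C5 carries two methyl groups. C3 carries another ring, which holds one nitrogen and one oxygen and is attached through the carbon between them. C6 bears one hydrogen and C1 bears two. The ring double bond lies between C3 and C6. C5 and C1 are the two carbons bonded to S2.

Now the whole step, as drawn: `C[C:5]1(C)[C:3](c2ncco2)=[CH:6][CH2:1][S:2]1(=O)=O>>C[C:5](C)=[C:3](c1ncco1)[CH:6]=[CH2:1].O=[S:2]=O`. The step drawn here, read from left to right, is a cheletropic loss of sulfur dioxide from a 3-sulfolene to a diene.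

What has to change in the drawing? Two bonds break, C5-S2 and C1-S2, and both of them end at S2. That atom leaves with its two oxygens. C5, C3, C6 and C1 stay joined as a chain of four carbons, with the methyl groups on C5 and the ring on C3 carried over as they stand. C5-C3 rises to a double bond. C6-C1 rises to a double bond. C3-C6 drops to a single bond.

For lengths and energies the calculation has to speak, on its own terms: unless the sentence names something else, read every energy as electronic energy at B3LYP-D3(BJ)/def2-SVP in the gas phase and every barrier as measured from the minimum at the reactant end of the path. Likewise, bond orders are Wiberg bond orders in the IAO basis and charges are IAO charges. As for its shape, the path has a single stage.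

Take the two bonds to S2 on the climb. How long are C5-S2 and C1-S2 there, and what does the climb cost at that place? At 26% of the stretch of the path in which the bonds change, the electronic energy at B3LYP-D3(BJ)/def2-SVP in the gas phase is 18.6 kcal/mol above the minimum at the reactant end of the path, with C5-S2 at 2.08 Å (bond order 0.55), C1-S2 at 2.17 Å (0.51).

Where does the transition state lie? The transition state comes at 47% of the stretch of the path in which the bonds change.

How far have the two breaking bonds come at that saddle point? Early or late is judged here by the bond orders: on average the two breaking bonds have come 58% of their way at the transition state (early under 40%, late over 60%), which makes it central; the place on the way, in per cent of the stretch, is a second measure.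

And how high does the saddle point stand? The climb comes out as a 23.8 kcal/mol barrier at B3LYP-D3(BJ)/def2-SVP in the gas phase, in electronic energy, above the minimum at the reactant end of the path, set beside a 38.1 kcal/mol barrier at ωB97M-V/def2-TZVP//B3LYP-D3(BJ)/def2-SVP in the gas phase, in electronic energy, above the minimum at the reactant end of the path.

Back to S2: how firmly does it still hold C5 and C1 beyond the saddle point? At 76% of the stretch of the path in which the bonds change, the electronic energy at B3LYP-D3(BJ)/def2-SVP in the gas phase is 18.4 kcal/mol above the minimum at the reactant end of the path, with C5-S2 at 2.57 Å (bond order 0.14), C1-S2 at 2.79 Å (0.08). At 76% of that stretch the path is not yet at its end: the energy there lies 14.6 kcal/mol above the minimum at the product end of the path. The step has a 3.8 kcal/mol reaction energy at B3LYP-D3(BJ)/def2-SVP in the gas phase, in electronic energy, between the minima at the two ends of the path. With the geometries unchanged, a better level, ωB97M-V/def2-TZVP, gives this step a reaction energy of +15.9 kcal/mol.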